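`C[C@H](c1ccccc1Cl)[CH:3]=[O+:1][BH-:7](C)C`

Boron B7 carries two methyl groups and the hydrogen H7, and it is bonded to O1, which is doubly bonded to C3. B7 bears a formal negative charge and O1 a formal positive one. C3 carries one hydrogen of its own, and next to it stands a stereocentre with a methyl group and a benzene ring that has chlorine on the carbon adjacent to the point of attachment. The step as drawn is `C[C@H](c1ccccc1Cl)[CH:3]=[O+:1][BH-:7](C)C>>C[C@H](c1ccccc1Cl)[CH2:3][O:1][B:7](C)C`. Between the two sides, H7-C3 forms, B7-H7 breaks and C3-O1 drops to a single bond, and the right-hand structure has no formal charges on B7 and O1. The step drawn here, read from left to right, is a hydride shift from boron to carbon in the Lewis adduct of a borane and a carbonyl compound.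

The saddle point of this step and the minima on both sides were optimised at B3LYP-D3(BJ)/def2-SVP, and the two other levels discussed here are single points on those geometries. How high is the barrier at the geometry's own level? What do the two other levels give for this saddle point? What follows is electronic energy at B3LYP-D3(BJ)/def2-SVP in the gas phase wherever nothing else is named, with each barrier counted from the reactant at its lowest located minimum. For the hydride shift, the calculation finds a barrier of 13.2 kcal/mol in electronic energy above the reactant at its lowest located minimum at B3LYP-D3(BJ)/def2-SVP in the gas phase. The first single point comes to a barrier of 12.1 kcal/mol in electronic energy above the reactant at its lowest located minimum at B3LYP-D3(BJ)/def2-TZVP//B3LYP-D3(BJ)/def2-SVP in the gas phase. The second, with another functional and another basis set, yields a barrier of 11.9 kcal/mol in electronic energy above the reactant at its lowest located minimum at M06-2X/6-311+G(d,p)//B3LYP-D3(BJ)/def2-SVP in the gas phase.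

Now the two ends of the step. Taken from left to right, the step has a -46.9 kcal/mol reaction energy in electronic energy between the separate, relaxed molecules of the two sides at B3LYP-D3(BJ)/def2-SVP in the gas phase. Next stands a -46.1 kcal/mol reaction energy in electronic energy between the separate, relaxed molecules of the two sides at B3LYP-D3(BJ)/def2-TZVP//B3LYP-D3(BJ)/def2-SVP in the gas phase. The remaining single point yields a -50.4 kcal/mol reaction energy in electronic energy between the separate, relaxed molecules of the two sides at M06-2X/6-311+G(d,p)//B3LYP-D3(BJ)/def2-SVP in the gas phase.

How far does each single-point barrier lie from that of the geometry's own level? Set against B3LYP-D3(BJ)/def2-SVP, B3LYP-D3(BJ)/def2-TZVP//B3LYP-D3(BJ)/def2-SVP lowers the barrier, counted from the reactant at its lowest located minimum, by 1.1 kcal/mol, both in electronic energy in the gas phase. Turning to the remaining level, set against B3LYP-D3(BJ)/def2-SVP, M06-2X/6-311+G(d,p)//B3LYP-D3(BJ)/def2-SVP lowers the barrier, counted from the reactant at its lowest located minimum, by 1.3 kcal/mol, both in electronic energy in the gas phase.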